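`CNC(=O)[C@H:5]([CH2:4][CH:8]=[CH2:7])[CH:9]=[CH2:3]`

One change between the two structures: the group on C5. The methylcarbamoyl member is `[CH2:7]=[CH:8][CH2:4][C@H:5]([CH:9]=[CH2:3])C(=O)NC`, the phenoxy member is `[CH2:7]=[CH:8][CH2:4][C@H:5]([CH:9]=[CH2:3])Oc1ccccc1`. In the methylcarbamoyl member the group is attached to C5 through its carbonyl carbon, in the phenoxy member through oxygen.

Where does that put it relative to the reacting atoms? Write the step out once, for the methylcarbamoyl member: `CNC(=O)[C@H:5]([CH2:4][CH:8]=[CH2:7])[CH:9]=[CH2:3]>>CNC(=O)/[CH:5]=[CH:9]/[CH2:3][CH2:7][CH:8]=[CH2:4]`. The phenoxy member has the same labels: `c1ccc(O[C@H:5]([CH2:4][CH:8]=[CH2:7])[CH:9]=[CH2:3])cc1>>c1ccc(O/[CH:5]=[CH:9]/[CH2:3][CH2:7][CH:8]=[CH2:4])cc1`. C7-C3 forms and C4-C5 breaks. C8-C4 rises to a double bond, C7-C8 drops to a single bond, C5-C9 rises to a double bond and C9-C3 drops to a single bond. C5 carries four things at the start: a hydrogen, the group, C4 and C9. The group therefore sits directly on an atom that loses a bond, and in the product it stands on the new double bond C5-C9.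

Open questions for later me. How high is the barrier for each group? Does the breaking bond at C5 look different between the two transition states? And what about the new bond at the other end, C7-C3?

Energies now: barriers are counted from the reactant at its lowest located minimum; unless something else is named they are given in electronic energy, in the gas phase, at ωB97M-V/def2-TZVP//B3LYP-D3(BJ)/def2-SVP. On the barrier, from the phenoxy member to the methylcarbamoyl member the barrier in electronic energy above the reactant at its lowest located minimum at ωB97M-V/def2-TZVP//B3LYP-D3(BJ)/def2-SVP in the gas phase goes down by 2.5 kcal/mol, from 39.0 kcal/mol to 36.5 kcal/mol.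

On to the two transition states. For the bond language, by bond order is meant the Wiberg bond order in the IAO basis, at B3LYP-D3(BJ)/def2-SVP. Start with C4-C5, the bond on the carbon that carries the group, and read it beside C7-C3. C4-C5 at the transition state of the phenoxy member, 2.10 Å, is shorter than C7-C3, 2.15 Å. Same two bonds in the methylcarbamoyl member: C4-C5 at the transition state of the methylcarbamoyl member, 2.11 Å, is shorter than C7-C3, 2.17 Å.

Now both members side by side: the two members are about the same in the C7-C3 distance, the C4-C5 distance, the mean share of their change in bond order that the two forming and breaking bonds have made and the synchronicity, all at the transition state. Position along the path: the transition state is central in both members.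

Then the far end of the step, where both products hold the group on C5. For the two sides of the reaction, the reaction energy in electronic energy between the separate, relaxed molecules of the two sides at ωB97M-V/def2-TZVP//B3LYP-D3(BJ)/def2-SVP in the gas phase for the phenoxy member, -1.2 kcal/mol, and that for the methylcarbamoyl member, -1.0 kcal/mol, are about the same.

One more look at the barrier pair, this time with the functional and basis set used for the geometries: the barrier in electronic energy above the reactant at its lowest located minimum at B3LYP-D3(BJ)/def2-SVP in the gas phase for the methylcarbamoyl member, 30.2 kcal/mol, is lower than that for the phenoxy member, 31.8 kcal/mol.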